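`[H]/N=[CH:4]/[NH:7]/[CH:6]=[N:9]/O`

C4-N9 has to form and N7-C4 has to break in this reaction: `[H]/N=[CH:4]/[NH:7]/[CH:6]=[N:9]/O>>[H]/N=[CH:4]/[N:9](O)/[CH:6]=[N:7]/[H]`. A carbon-nitrogen bond forms, a carbon-nitrogen bond breaks, a carbon-nitrogen single bond becomes a double bond and a carbon-nitrogen double bond becomes a single bond: this pattern the step shares with the other members of its class, steps that start from one molecule, all from a public data set, all recomputed at one level. In the steps of one class the same bonds change and the same ones share an atom; the members have at most 9 non-hydrogen atoms. The reactant is an open chain of six non-hydrogen atoms. At one end stands an unlabelled nitrogen carrying one hydrogen and double-bonded to C4, and C4 carries one hydrogen of its own. C4 is single-bonded to N7, a nitrogen that bears a hydrogen and links C4 to C6. C6 carries one hydrogen and is double-bonded to N9, and N9 bears a hydroxyl group at the other end of the chain. The step takes C4, with its hydrogen and its unlabelled nitrogen, off N7 and onto N9: C4-N9 forms and N7-C4 breaks. N7-C6 rises to a double bond, and C6-N9 drops to a single bond. At the saddle point C4, N7, C6 and N9 make up a ring of four atoms. The product has N9 as a branch point, bonded to C4, C6 and the hydroxyl oxygen, and N7 as a new chain end, bearing a hydrogen and double-bonded to C6. The two barriers are taken from the minimum at the reactant end of the path; one level serves throughout, B3LYP-D3(BJ)/def2-SVP in the gas phase, for geometries and harmonic frequencies too; in this class one molecule passes through the saddle point. Vibrations keep half a quantum each even at absolute zero: the zero-point energy; its change on the way to the saddle point goes into the barrier. This step's barrier is 56.2 kcal/mol in electronic energy and 54.3 kcal/mol with zero-point energy: a correction of -1.9 kcal/mol. 76 steps of the class are counted: their median correction is -2.2 kcal/mol, and four of five run from -3.1 kcal/mol to -1.5 kcal/mol; this step's correction lies inside that range. An estimate for a further step of the class: its electronic barrier with 2.2 kcal/mol taken off, give or take 0.9 kcal/mol; at least four counted steps in five bear that out. For this step the median correction gives 54.0 kcal/mol, the computed barrier 54.3 kcal/mol: a gap of 0.3 kcal/mol, inside the margin.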